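In `C[C@@H]1[C@@H](C(F)(F)F)[C@H:7]2[CH:4]=[N:2][C@:8]1(C)[N:6]=[N:1]2>>C[C@@H]1[C@@H](C(F)(F)F)[CH:7]=[CH:4][N:2]=[C:8]1C.[N:1]#[N:6]`, C8 carries a methyl group and C7 a hydrogen; the ring carbon next to C8 bears a second methyl group and a hydrogen, and the ring carbon next to C7 bears the trifluoromethyl group and a hydrogen. As drawn, from left to right, this step is a retro-Diels-Alder loss of dinitrogen from the bicyclic adduct of an azine and an alkene. The reactant is a bicyclic molecule with C7 and C8 as its bridgeheads, joined by three bridges of two atoms each: C4 and N2, linked by a double bond; N1 and N6, also linked by a double bond; and the two substituted carbons, linked by a single bond. N6 is attached to C8, and N1 to C7. Two molecules stand on the product side. One is dinitrogen, made up of N1 and N6. The other is a six-membered ring of five carbons and one nitrogen: C7, C4, N2, C8 and the two substituted carbons. The bonds C8-N6 and N1-C7 break. The product side has no bond between atoms that were unbonded in the reactant. N6-N1 rises to a triple bond. C8-N2 rises to a double bond. C7-C4 rises to a double bond. C4-N2 drops to a single bond. Reaction energies are differences between the separate, relaxed molecules of the two sides; both levels are run on one set of geometries, from B3LYP-D3(BJ)/def2-SVP; the energies are electronic, in the gas phase. For this step the calculation gives a reaction energy of -37.5 kcal/mol at M06-2X/def2-TZVP and of -35.3 kcal/mol at ωB97M-V/def2-TZVP: a shift of +2.2 kcal/mol. For this class (538 counted steps), the median shift is +2.1 kcal/mol, with eight of ten between +1.8 kcal/mol and +2.5 kcal/mol; this step, one of those counted, lies inside that span. As to a further step of the class, the estimate of the reaction energy at ωB97M-V/def2-TZVP is the value at M06-2X/def2-TZVP plus 2.1 kcal/mol; the margin is 0.4 kcal/mol, that span's farthest reach from its median; that margin is on the change of level alone. For this step the rule yields -37.5 kcal/mol plus 2.1 kcal/mol, that is -35.4 kcal/mol; the value computed at ωB97M-V/def2-TZVP is -35.3 kcal/mol; the difference, 0.1 kcal/mol, is inside the margin.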